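I start from the drawing: `CC(=O)/[CH:5]=[N+:6](\C)[CH2-:8].COC[CH:7]=[CH2:1]>>COC[C@H:7]1[C@H:5](C(C)=O)[N:6](C)[CH2:8][CH2:1]1`. C5 carries the acetyl group. N6 stands between C5 and C8 and bears a methyl group. C8 is a bare methylene end. On the alkene, C7 carries the methoxymethyl group and C1 is the other methylene end. Two bonds form, C5-C7 and C8-C1, and a five-membered ring closes. The other member starts from `C=C/[CH:5]=[N+:6](\C)[CH2-:8]` and meets the same alkene. Vinyl stands on C5 in place of acetyl. The one change sits on an atom that gains a bond.

The forecaster reasoned that the acetyl group would draw the dipole's negative charge onto its oxygen and lower the dipole's filled orbital. It thought that C5 would have to give up its conjugation with the carbonyl as C5-C7 formed. The forecaster judged that the alkene would offer no low-lying acceptor to make up for this. The vinyl group was thought to be a weak acceptor that would raise the filled orbital and lose less conjugation. The forecaster expected the vinyl member to have the lower barrier, and it guessed the size of the gap as well.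

What follows is electronic energy at ωB97M-V/def2-TZVP on geometries from B3LYP-D3(BJ)/def2-SVP in the gas phase, with each barrier counted from the separated molecules, wherever nothing else is named. As to the order of the two barriers, the blind forecast that the vinyl member would have the lower barrier holds: the barrier in electronic energy above the separated molecules at ωB97M-V/def2-TZVP//B3LYP-D3(BJ)/def2-SVP in the gas phase for the acetyl member, 1.6 kcal/mol, is higher than that for the vinyl member, -1.6 kcal/mol. The blind forecast of 2.5 kcal/mol for the gap by which the vinyl member would lie below the other, both barriers taken in electronic energy above the separated molecules at ωB97M-V/def2-TZVP//B3LYP-D3(BJ)/def2-SVP in the gas phase, came out 0.7 kcal/mol too small, which counts as a hit. Swapping acetyl for vinyl on C5, the barrier in electronic energy above the separated molecules at ωB97M-V/def2-TZVP//B3LYP-D3(BJ)/def2-SVP in the gas phase of the vinyl member lies 3.2 kcal/mol below that of the acetyl member.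

Now I look at each transition state. By bond order is meant the Wiberg bond order in the IAO basis, at B3LYP-D3(BJ)/def2-SVP. On position along the path, the transition state is early in both members. The change sits on C5, and C5-C7 is the bond at that atom. I ask about it next. In the calculation, the two members are about the same in the C5-C7 distance and the share of its change in bond order that C5-C7 has made, all at the transition state.

I move to the other end of the dipole, at C8. The calculation finds that C8-C1 at the transition state of the vinyl member, 2.38 Å, is longer than that bond at the transition state of the acetyl member, 2.23 Å. I set the progress beside that distance, and the share of its change in bond order that C8-C1 has made at the transition state of the vinyl member, 25%, is smaller than that at the transition state of the acetyl member, 33%.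

Now I compare the two new bonds inside each member. For acetyl, C8-C1 at the transition state of the acetyl member, 2.23 Å, is shorter than C5-C7, 2.54 Å. I do the same for vinyl: C8-C1 at the transition state of the vinyl member, 2.38 Å, is shorter than C5-C7, 2.54 Å.

I turn to where the step ends. The reaction energy in electronic energy between the separate, relaxed molecules of the two sides at ωB97M-V/def2-TZVP//B3LYP-D3(BJ)/def2-SVP in the gas phase for the acetyl member, -63.3 kcal/mol, is higher than that for the vinyl member, -72.2 kcal/mol.

I also want the pair of barriers from the method behind the geometries. The barrier in electronic energy above the separated molecules at B3LYP-D3(BJ)/def2-SVP in the gas phase for the acetyl member, -3.0 kcal/mol, and that for the vinyl member, -4.0 kcal/mol, are about the same.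

Does the C8-C1 distance at the transition state go along with the barrier here?

In this pair the lower barrier in electronic energy above the separated molecules at ωB97M-V/def2-TZVP//B3LYP-D3(BJ)/def2-SVP in the gas phase goes with the longer C8-C1 distance at the transition state.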